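For the step `N(c1n(-c2ccc(C#N)cc2)nc(C2CC2)[c:2]1)(C(Nc1ccc(Cl)cc1)=O)C[CH:5]=[CH2:8]>>c1cc(Cl)ccc1NC(=O)N1C[CH:5][CH2:8][c:2]2c(C3CC3)nn(-c3ccc(cc3)C#N)c12`, which bonds change, how long are they at the transition state, and how large is the barrier?

C2 is the radical carbon of the pyrazole ring, and it carries no hydrogen. One ring neighbour of C2 bears the cyclopropyl group. The other bears a nitrogen that holds both the allyl group and the carbonyl carbon of a urea, whose other nitrogen carries a chlorophenyl ring. A ring nitrogen next to that carbon carries a cyanophenyl ring. The methylene of the allyl group sits on the urea nitrogen, C5 is bonded to that methylene, and C8 is the terminal carbon of the allyl group.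

In kind, the step is a six-membered ring closure by an aryl radical on an allyl group.

C8-C2 forms, and C8-C5 turns into a single bond. In the product, C5 is the radical carbon.

How long is C8-C5 in the drawn reactant? The double bond of the allyl group shows C8-C5 at 1.32 Å at the start of the path.

How far apart are C8 and C2 in the transition structure, and what does C8-C5 look like there? The optimised transition state has a C8-C2 length of 2.37 Å at the saddle point and C8-C5 at 1.35 Å in the transition structure.

And in the closed ring? The new ring shows C8-C2 measuring 1.50 Å at the end of the path and C8-C5 at 1.49 Å at the path's end.

Now the energies: how large is the barrier, and where does the step end? For these numbers, gas-phase free energy (Grimme's treatment of low modes, 1 atm and 298 K) is meant, counted from the starting minimum. The source of energies and coordinates is OrbMol v2, which is a neural network potential. The ring closure has a 4.0 kcal/mol barrier. The step as a whole has a reaction energy that comes to -43.6 kcal/mol between the path's two minima. The path started from a single starting conformer. The potential stands in for ωB97M-V in def2-TZVPD.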